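`CC/[CH:6]=[CH:2]/C(=[OH+])[C:5](C)=[CH2:3]`

An ethyl group sits on C6 and a methyl group sits on C5 in the reaction as drawn: `CC/[CH:6]=[CH:2]/C(=[OH+])[C:5](C)=[CH2:3]>>CC[C@H:6]1[CH2:3][C+:5](C)C(O)=[CH:2]1`.

As drawn, from left to right, this step is a Nazarov cyclisation.

What is the reactant? It is a cation: a ketone protonated on oxygen, with an alkene on each side of the carbon that bears the oxygen. Call that carbon the central carbon. One arm runs from the central carbon to C2, which bears one hydrogen, and on by a double bond to C6, which bears one hydrogen and the ethyl group. This C2-C6 double bond is drawn trans. The other arm runs from the central carbon to C5, which bears the methyl group, and on by a double bond to C3, a methylene end with two hydrogens.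

Which atoms meet? C6, C2, the central carbon, C5 and C3 form a chain of five carbons, and C3 and C6 are its two ends. They share no bond in the reactant. The new C3-C6 bond joins them.

What becomes of the two double bonds? C3-C5 drops to a single bond, and C2-C6 drops to a single bond.

What is new in the product? It holds a five-membered carbocycle. C6 now bears the ethyl group, one hydrogen and the new bond to C3, and it is a stereocentre as drawn. The central carbon bears a hydroxyl group and a new double bond to C2. C5 bears the methyl group and the formal positive charge.

The geometries come from B3LYP-D3(BJ)/def2-SVP; the barriers, electronic energies in the gas phase, count from the reactant at its lowest located minimum. Between B3LYP-D3(BJ)/def2-SVP and B3LYP-D3(BJ)/def2-TZVP this step's barrier moves by +0.1 kcal/mol: from 17.4 kcal/mol to 17.5 kcal/mol. That move has a median of -0.4 kcal/mol in its class (73 steps computed alike) and runs from -1.4 kcal/mol to +0.2 kcal/mol in eight of ten: this step lies inside that span. The class's median move, -0.4 kcal/mol, is small: what counts on a next step of this class computed alike is the allowance: the barrier at B3LYP-D3(BJ)/def2-SVP with the median added came within 1.0 kcal/mol of the barrier at B3LYP-D3(BJ)/def2-TZVP in eight of ten or more of these steps. This step's own sum, 17.0 kcal/mol, misses its barrier at B3LYP-D3(BJ)/def2-TZVP by 0.5 kcal/mol: within the allowance; with nothing added the two barriers lie 0.1 kcal/mol apart; this step is one of the 73 steps counted.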